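Which groups sit on the reacting atoms of `C=C/[CH:5]=[N+:8](/C)[CH2-:3].C/[CH:4]=[CH:9]/CC#N>>C=C[C@H:5]1[N:8](C)[CH2:3][C@H:4](C)[C@H:9]1CC#N`? C5 bears a vinyl group and a double bond to N8. N8 carries a methyl group and the methylene carbon C3, with a positive formal charge on N8 and a negative one on C3. In the other partner C4 bears a methyl group, C9 a cyanomethyl group, and the two share a double bond.

What must change? The new bonds are C5-C9 and C3-C4, and C5-N8 and C9-C4 each drop to a single bond. A five-membered ring closes.

As drawn, from left to right, this step is a 1,3-dipolar cycloaddition of an azomethine ylide to an alkene.

What would one expect for the barrier? The forecaster reasoned that the cyano group was insulated by a methylene and that the alkene was essentially unactivated. The vinyl group on C5 was thought to make that terminus less nucleophilic. The forecaster concluded that the barrier should exceed that of an activated alkene.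

And for the whole step? The forecaster reasoned that trading two pi bonds for two sigma bonds and consuming the high-energy dipole should carry the step downhill. The forecaster expected the lost vinyl conjugation to trim that a little.

How high is the barrier? The setting, unless another is named: electronic energy, ωB97M-V/def2-TZVP//B3LYP-D3(BJ)/def2-SVP, the gas phase, with a barrier measured from the separated molecules. In the calculation the saddle point carries a 3.3 kcal/mol barrier in electronic energy above the separated molecules at ωB97M-V/def2-TZVP//B3LYP-D3(BJ)/def2-SVP in the gas phase. The blind forecast of 17.0 kcal/mol for the barrier in electronic energy above the separated molecules at ωB97M-V/def2-TZVP//B3LYP-D3(BJ)/def2-SVP in the gas phase came out 13.7 kcal/mol too high.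

How does the number move from one kind of energy to the next? The first correction gives a 5.1 kcal/mol barrier in electronic energy with zero-point energy above the separated molecules at ωB97M-V/def2-TZVP//B3LYP-D3(BJ)/def2-SVP in the gas phase. The enthalpy of activation is the heat content of the saddle point minus that of the reactants, with zero-point and thermal energy included. Here that quantity comes to a 4.4 kcal/mol barrier in enthalpy above the separated molecules at ωB97M-V/def2-TZVP//B3LYP-D3(BJ)/def2-SVP in the gas phase. Then comes an 18.1 kcal/mol barrier in free energy (harmonic, 1 atm) above the separated molecules at ωB97M-V/def2-TZVP//B3LYP-D3(BJ)/def2-SVP in the gas phase. The treatment of the low modes leads to an 18.9 kcal/mol barrier in free energy (low modes after Grimme, 1 atm) above the separated molecules at ωB97M-V/def2-TZVP//B3LYP-D3(BJ)/def2-SVP in the gas phase. A change of standard state brings a 16.2 kcal/mol barrier in free energy (harmonic, 1 M) above the separated molecules at ωB97M-V/def2-TZVP//B3LYP-D3(BJ)/def2-SVP in the gas phase. Both treatments at once bring a 17.0 kcal/mol barrier in free energy (low modes after Grimme, 1 M) above the separated molecules at ωB97M-V/def2-TZVP//B3LYP-D3(BJ)/def2-SVP in the gas phase.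

From where is the count made? The complex of the two partners offers a second zero, where the saddle point carries an 8.6 kcal/mol barrier in electronic energy above the complex of the two partners at ωB97M-V/def2-TZVP//B3LYP-D3(BJ)/def2-SVP in the gas phase. The same zero carries a 12.1 kcal/mol barrier in free energy (harmonic, 1 M) above the complex of the two partners at ωB97M-V/def2-TZVP//B3LYP-D3(BJ)/def2-SVP in the gas phase. How far apart do they lie? Counted from the complex of the two partners the barrier in electronic energy at B3LYP-D3(BJ)/def2-SVP in the gas phase is 6.9 kcal/mol higher than counted from the separated molecules. The depth of the complex is no sharp number here: in a double-zeta basis close partners borrow each other's basis functions, and that lowers both the complex and the transition state by a few kcal/mol against the separated molecules.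

Where does the step lead? The step has a reaction energy of -68.7 kcal/mol in electronic energy between the separate, relaxed molecules of the two sides at ωB97M-V/def2-TZVP//B3LYP-D3(BJ)/def2-SVP in the gas phase. The blind forecast of -44.0 kcal/mol for the reaction energy in electronic energy between the separate, relaxed molecules of the two sides at ωB97M-V/def2-TZVP//B3LYP-D3(BJ)/def2-SVP in the gas phase came out 24.7 kcal/mol too high. The path has a reaction energy of -63.5 kcal/mol in electronic energy between the minima at the two ends of the path at ωB97M-V/def2-TZVP//B3LYP-D3(BJ)/def2-SVP in the gas phase. The path also has a reaction energy of -53.4 kcal/mol in electronic energy between the minima at the two ends of the path at B3LYP-D3(BJ)/def2-SVP in the gas phase.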